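`C[N-:2][N+:4]#[C:6]C(F)(F)F.C[CH:3]=[CH2:9]>>C[N:2]1[N:4]=[C:6](C(F)(F)F)[CH2:9][C@@H:3]1C`

`C[N-:2][N+:4]#[C:6]C(F)(F)F.O=C[CH:3]=[CH2:9]>>C[N:2]1[N:4]=[C:6](C(F)(F)F)[CH2:9][C@@H:3]1C=O`

One class holds both reactions shown: taken from left to right as drawn, either one is a 1,3-dipolar cycloaddition of a nitrile imine to an alkene.

Same in both: the nitrile imine on the left-hand side, with a methyl group on N2, a trifluoromethyl group on C6 and N4 between them, N2 drawn negative and N4 positive. Its partner on the left is an alkene with the double bond C9-C3, where C9 is a bare methylene end. In the methyl member C3 carries a methyl group; in the formyl member C3 carries a formyl group. That is the one group changed. The right-hand side of each member is one molecule, a ring of five atoms running N2, N4, C6, C9, C3, with no formal charges. Two bonds are new, the same two in both members: C6-C9 forms and N2-C3 forms. No bond is gone outright. C9-C3 drops to a single bond, and C6-N4, drawn triple on the left, is drawn double on the right. The changed group sits directly on C3 on both sides, an atom whose bonds change: on the left on one end of the double bond, on the right on the ring carbon joined to N2 and C9. In the formyl member it is the formyl carbon that is bonded to C3, and the oxygen stands one atom beyond it.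

Neither the kind of energy nor the level changes: each number is an electronic reaction energy at B3LYP-D3(BJ)/def2-SVP; either member's reaction energy is a difference between the separate, relaxed molecules of the two sides: right-hand side less left-hand side; the same structures, those optimised in the gas phase, are used in both media; lower means more negative or less positive, and a lower member is named only where the two differ by more than 1.0 kcal/mol.

The methyl member's reaction energy in the gas phase amounts to -71.5 kcal/mol, the formyl member's to -66.3 kcal/mol: the methyl member is lower in reaction energy by 5.2 kcal/mol.

The methyl member has a reaction energy of -71.4 kcal/mol in a conductor-like polarizable continuum model of acetonitrile, the formyl member one of -65.2 kcal/mol: a difference of 6.2 kcal/mol, and the methyl member lies lower.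

On paper, the formyl member's reaction forwards and the methyl member's backwards add up to an exchange, whose energy is the formyl member's reaction energy less the methyl member's.

As the medium changes, the methyl member's reaction energy shifts by +0.1 kcal/mol, the formyl member's by +1.1 kcal/mol; the difference between the two changes by 1.0 kcal/mol, from +5.2 kcal/mol to +6.2 kcal/mol.

For this class the count runs over 149 pairs, which draw on 178 reactions: a pair's difference changes by a median of 0.8 kcal/mol, against 1.1 kcal/mol for a reaction energy alone, both as sizes; in eight pairs out of ten the change is 1.2 kcal/mol or less; a lower member is named in the gas phase in 101 pairs; in the conductor-like model of acetonitrile that member stays lower in 87, gives way in none, and the call is too close in 14; that count includes this pair.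

On a further pair from this class, take the difference as it stands in the gas phase and use that value in the conductor-like model of acetonitrile: eight pairs out of ten stay within 1.2 kcal/mol; of the 101 ranked pairs the ranking survives in 87; one reaction energy alone shifts by 1.1 kcal/mol in the median, more than the 0.8 kcal/mol of a difference but short of double; whether the continuum model is right in itself, these counts do not say.

The rule, applied to this pair, misses by 1.0 kcal/mol, within the 1.2 kcal/mol allowed; in the gas phase as in the conductor-like model of acetonitrile, the lower reaction energy belongs to the methyl member.

How often such an estimate holds was counted on some computed cases of the class; for further cases it may hold less often.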